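Look first at what sits around the reacting atoms in `COC(=O)[C@]1(OC(C)=O)C[C@@H:6]2[CH:2]=[CH:1][C@H:5]1[C:7](=O)[O:4]2>>O=[C:7]=[O:4].COC(=O)[C@]1(OC(C)=O)C[CH:6]=[CH:2][CH:1]=[CH:5]1`. C5 carries the lactone carbonyl carbon C7 and sits next to a quaternary ring carbon that bears a methyl ester and an acetoxy group. C6 carries the lactone ring oxygen O4 and sits next to a ring methylene. C1 and C2 are the alkene pair linking C5 to C6.

As drawn, C5-C7 and C6-O4 break, and carbon dioxide leaves. O4-C7 rises to a double bond in that carbon dioxide. C5-C1 and C2-C6 rise to double bonds, while C1-C2 drops to a single bond. The ring that stays has six members and holds both new double bonds, with the ester and the acetoxy group still on the quaternary carbon.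

As drawn, from left to right, this step is a retro-Diels-Alder loss of carbon dioxide from the bicyclic adduct of a 2-pyrone and an alkene.

The forecaster reasoned that the carbonyl on C7 would ease the loss because the departing fragment would be a very stable small molecule. It also expected the bridged bicyclic frame to start high in energy. It concluded that the loss would call for moderate heating and would not be spontaneous at room temperature. For the overall energy, the forecaster reasoned that the two lost bonds would be repaid by the strong double bonds of carbon dioxide and by the conjugated diene. It expected the opening of the bridged frame to add to that, and it expected a clearly downhill electronic energy.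

How high is the climb? Unless something else is named, an energy here is an electronic energy at ωB97M-V/def2-TZVP on geometries from B3LYP-D3(BJ)/def2-SVP in the gas phase, and a barrier is counted from the reactant at its lowest located minimum. The calculation finds a barrier in electronic energy above the reactant at its lowest located minimum at ωB97M-V/def2-TZVP//B3LYP-D3(BJ)/def2-SVP in the gas phase that comes to 37.3 kcal/mol. The blind forecast of 30.0 kcal/mol for the barrier in electronic energy above the reactant at its lowest located minimum at ωB97M-V/def2-TZVP//B3LYP-D3(BJ)/def2-SVP in the gas phase came out 7.3 kcal/mol too low.

That figure is one of several for the same saddle point. Counting zero-point energy, the step shows a barrier in electronic energy with zero-point energy above the reactant at its lowest located minimum at ωB97M-V/def2-TZVP//B3LYP-D3(BJ)/def2-SVP in the gas phase that comes to 34.6 kcal/mol. Enthalpy brings a barrier in enthalpy above the reactant at its lowest located minimum at ωB97M-V/def2-TZVP//B3LYP-D3(BJ)/def2-SVP in the gas phase that comes to 35.0 kcal/mol.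

The free energy of activation is the difference in Gibbs free energy between the saddle point and the reactant, the quantity that enters the rate of the step. The harmonic treatment yields a barrier in free energy (harmonic, 1 atm) above the reactant at its lowest located minimum at ωB97M-V/def2-TZVP//B3LYP-D3(BJ)/def2-SVP in the gas phase that comes to 33.9 kcal/mol. Handling the low modes after Grimme yields a barrier in free energy (low modes after Grimme, 1 atm) above the reactant at its lowest located minimum at ωB97M-V/def2-TZVP//B3LYP-D3(BJ)/def2-SVP in the gas phase that comes to 34.1 kcal/mol. Changing the standard state gives a barrier in free energy (harmonic, 1 M) above the reactant at its lowest located minimum at ωB97M-V/def2-TZVP//B3LYP-D3(BJ)/def2-SVP in the gas phase that comes to 33.9 kcal/mol and a barrier in free energy (low modes after Grimme, 1 M) above the reactant at its lowest located minimum at ωB97M-V/def2-TZVP//B3LYP-D3(BJ)/def2-SVP in the gas phase that comes to 34.1 kcal/mol.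

Now keep the geometries and change the method. The barrier in electronic energy above the reactant at its lowest located minimum in the gas phase, always with the saddle point and the minima on both sides as optimised at B3LYP-D3(BJ)/def2-SVP, comes to 30.9 kcal/mol at B3LYP-D3(BJ)/def2-SVP, 30.2 kcal/mol at B3LYP-D3(BJ)/6-31G(d), 40.0 kcal/mol at M06-2X/6-31G(d) and 37.3 kcal/mol at ωB97M-V/def2-TZVP. Set against the method that made the geometries, the first alternative is plain: going from B3LYP-D3(BJ)/def2-SVP to B3LYP-D3(BJ)/6-31G(d)//B3LYP-D3(BJ)/def2-SVP, in electronic energy in the gas phase, moves the barrier, counted from the reactant at its lowest located minimum, by 0.7 kcal/mol, which counts as about the same. The second reads differently: going from B3LYP-D3(BJ)/def2-SVP to M06-2X/6-31G(d)//B3LYP-D3(BJ)/def2-SVP, in electronic energy in the gas phase, raises the barrier, counted from the reactant at its lowest located minimum, by 9.1 kcal/mol.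

Solvent comes last. Going from the gas phase to a conductor-like polarizable continuum model of acetonitrile at B3LYP-D3(BJ)/def2-SVP, in electronic energy, lowers the barrier, counted from the reactant at its lowest located minimum, by 2.5 kcal/mol. Going from the gas phase to the SMD (solvation model based on density) continuum model of acetonitrile at B3LYP-D3(BJ)/def2-SVP, in electronic energy, lowers the barrier, counted from the reactant at its lowest located minimum, by 2.2 kcal/mol. Going from the gas phase to a conductor-like polarizable continuum model of toluene at B3LYP-D3(BJ)/def2-SVP, in electronic energy, lowers the barrier, counted from the reactant at its lowest located minimum, by 1.3 kcal/mol. Going from the gas phase to the SMD (solvation model based on density) continuum model of toluene at B3LYP-D3(BJ)/def2-SVP, in electronic energy, lowers the barrier, counted from the reactant at its lowest located minimum, by 1.1 kcal/mol.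

Where does the step lead? The path ends on a -8.5 kcal/mol reaction energy in electronic energy between the minima at the two ends of the path at B3LYP-D3(BJ)/def2-SVP in the gas phase. The same two ends carry a -4.7 kcal/mol reaction energy in electronic energy between the minima at the two ends of the path at ωB97M-V/def2-TZVP//B3LYP-D3(BJ)/def2-SVP in the gas phase. Full separation brings a -1.3 kcal/mol reaction energy in electronic energy between the separate, relaxed molecules of the two sides at ωB97M-V/def2-TZVP//B3LYP-D3(BJ)/def2-SVP in the gas phase. The blind forecast of -14.0 kcal/mol for the reaction energy in electronic energy between the separate, relaxed molecules of the two sides at ωB97M-V/def2-TZVP//B3LYP-D3(BJ)/def2-SVP in the gas phase came out 12.7 kcal/mol too low.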